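Look at the drawing with me: `CC[S@H+:1][SiH2-:8]>>CC[S:1][SiH3:8]`. On the left, S1 carries an ethyl group, the hydrogen H1 and the silicon atom Si8. Si8 bears two further hydrogens and a formal negative charge, and S1 bears a formal positive charge. On the right, both formal charges are gone, the ethyl group is still on S1, and Si8 holds three hydrogens.

The step drawn here, read from left to right, is a shift of a hydrogen from sulfur to silicon in the Lewis adduct of a silylene with a single thiol molecule, the second half of the insertion into the S-H bond, computed in the gas phase.

Which bonds have to change? Si8-H1 forms and S1-H1 breaks, and the two atoms involved are direct neighbours, so H1 only has to cross from one to the other. That leaves you with some open questions. How long are these two bonds at the saddle point? How far has each one come? Where do the electrons go? What does the crossing cost?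

Start with the geometry. The optimised saddle point, with a single imaginary frequency of 862i cm-1, has 1.66 Å for Si8-H1 and 1.62 Å for S1-H1 at the transition state. For the ends of the path, the calculation has S1-H1 measuring 1.36 Å at the reactant end of the path and Si8-H1 measuring 1.49 Å at the product end of the path.

How far has each bond come? For this and for the charges, note that bond orders are Wiberg bond orders in the IAO basis and charges are IAO charges, at B3LYP-D3(BJ)/def2-SVP. In the calculation, Si8-H1 stands at 57% of its change in bond order at the transition state, and S1-H1 stands at 56% of its change in bond order. Si8-H1 and S1-H1 are about equally far along at the transition state. And where does this point lie between reactant and product? The saddle point is central, and the path runs in one stage.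

Now the electrons: what happens on the two heavy atoms? For silicon, compare Si8 with a charge of -0.07 e at the reactant end of the path and Si8 with a charge of 0.16 e at the transition state. For sulfur, the pair is S1 with a charge of 0.21 e at the reactant end of the path and S1 with a charge of -0.03 e at the transition state.

So how high is the climb? What follows is electronic energy at ωB97M-V/def2-TZVP on geometries from B3LYP-D3(BJ)/def2-SVP in the gas phase, with each barrier counted from the reactant at its lowest located minimum, wherever nothing else is named. For this crossing, the calculation gives a 19.4 kcal/mol barrier at ωB97M-V/def2-TZVP//B3LYP-D3(BJ)/def2-SVP in the gas phase, in electronic energy, above the reactant at its lowest located minimum. And where does the step end? It closes with a reaction energy of -44.1 kcal/mol at ωB97M-V/def2-TZVP//B3LYP-D3(BJ)/def2-SVP in the gas phase, in electronic energy, between the reactant and the product, each at its lowest located minimum.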